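Two drawings to keep side by side, the first reaction `[O:15]=[CH:4][C:12]#[C:7][C:3]#[CH:1]>>[O:15]1[CH:1]=[C:3]=[C:7]=[C:12]=[CH:4]1` and the second reaction `CN(C[C:11](N)=[CH2:9])[CH2:6][NH2:16]>>[H]/[N:16]=[CH:6]/N(C)C[CH:11](N)[CH3:9]`. How close do the barriers of the diyne aldehyde's ring closure and the unsaturated triamine's hydrogen transfer stand in electronic energy, and which stands higher in free energy?

Start with the first reaction. The molecule is an unbranched chain of five carbons capped by an oxygen: an aldehyde group at one end, then two carbon-carbon triple bonds in a row, the outer one a terminal alkyne. Reading along the chain, O15 is the carbonyl oxygen and C4 is the aldehyde carbon, which carries a hydrogen. C12 and C7 share the inner triple bond. C3 and C1 share the outer triple bond, and C1 carries a hydrogen too. The new bond is O15-C1, and it joins the carbonyl oxygen to the far end of the chain. The drawn product is a ring of six atoms, five carbons and O15. No bond of the drawing breaks; everything else is a change of order along the chain. O15-C4 drops to a single bond. C4-C12 rises to a double bond. C12-C7 is a triple bond in the reactant and a double bond in the product. C7-C3 rises to a double bond. C3-C1 is triple in the reactant and double in the product. What is there at the end that was missing at the start: a ring oxygen bonded to C1 and C4, and an unbroken run of double bonds through the five carbons from C1 round to C4. The carbonyl group and both triple bonds are gone.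

Now the second reaction. Its reactant is an open chain built around a tertiary nitrogen that bears a methyl group and two arms. One arm is C6, a methylene carbon that also carries the amino nitrogen N16, with H6 on C6 and H16 on N16. The other arm runs through a plain methylene to C11, which bears an amino group and is joined by a carbon-carbon double bond to C9, the terminal methylene. Two bonds break, C6-H6 and N16-H16. Two bonds form, C11-H6 and C9-H16. H6 goes from C6 to C11, and H16 goes from N16 to C9. C6-N16 rises to a double bond, and C11-C9 drops to a single bond. What is there at the end that was missing at the start: an amidine unit around C6, a saturated carbon at C11 and a new methyl group at C9. The carbon-carbon double bond is gone.

Reading across, one thing is shared: in both reactions the reacting atoms form a ring of six atoms at the saddle point. For the first reaction these are the six heavy atoms of the chain. For the second reaction they are C6, N16, H16, C9, C11 and H6, two of them hydrogens. The differences are many. The first reaction has an oxygen and triple bonds and closes a ring; the second has three nitrogens and a carbon-carbon double bond, and its chain stays open with every link between heavy atoms in place. The diyne aldehyde keeps its hydrogens at C4 and C1. The triamine moves H6 and H16, while the hydrogens on its methyl group, its plain methylene and the amino group at C11 stay put.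

Setting the two drawings side by side, one or more of the bonds that form or break in the second reaction end at a hydrogen atom, in the first reaction none does; both start from one molecule and end as one; the two are paired because their electronic barriers lie within 5.0 kcal/mol, their heavy atoms within three, they share no molecule and are not of one class. Each barrier is counted from the minimum at the reactant end of the path; all stand at ωB97M-V/def2-TZVP on geometries from B3LYP-D3(BJ)/def2-SVP in the gas phase. Temperature 298.15 K; zero-point and thermal terms from a frequency calculation at B3LYP-D3(BJ)/def2-SVP.

From electronic energy to free energy, the first reaction's barrier in kcal/mol reads 62.7 (electronic energy), 62.6 (zero-point energy added), 61.8 (enthalpy), 63.6 (free energy, harmonic, 1 atm), 63.5 (free energy, low modes after Grimme, 1 M). For the second reaction, in kcal/mol: 63.0 in electronic energy, 58.7 with zero-point energy, 57.8 as an enthalpy, 59.9 as a free energy (harmonic, 1 atm), 59.7 as a free energy (low modes after Grimme, 1 M). Moving the standard state from 1 atm to 1 M leaves both free-energy barriers as they are: in each reaction one species goes in and one saddle point comes out. Apart from the standard state, the last step moves the first reaction's barrier by -0.1 and the second's by -0.2 kcal/mol: the low modes' treatment after Grimme.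

In electronic energy the two barriers lie within 1.0 kcal/mol of each other; in free energy (low modes after Grimme, 1 M) the first reaction's is the higher by 3.8 kcal/mol. Zero-point energy changes the first reaction's barrier less the second's by +4.2, the step to enthalpy by +0.1, the step to free energy by -0.3 and the last step by +0.1 kcal/mol: +4.1 kcal/mol in all, from -0.3 kcal/mol in electronic energy to +3.8 kcal/mol in free energy (low modes after Grimme, 1 M); a plus raises the first reaction's barrier against the second's. No other step moves the gap as far as zero-point energy does; among pairs of this kind (a hydrogen at the changing bonds in one reaction alone; both from one molecule to one) chosen as this one is, computed alike, in which one step leads at all, it is that step in 74 of every 100. Adding zero-point energy moves the second reaction's barrier by -4.3 and the first reaction's by -0.1 kcal/mol: the second reaction's step is the lower.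

In the drawing of the second reaction, C6-H6 sits on the carbon that links the tertiary nitrogen to N16. The drawings show two bonds to hydrogen at the start of the first reaction and thirteen at the start of the second. The first reaction has two modes above 2,500 cm-1 in the reactant and two at the saddle point; the second has thirteen and eleven; in both the first count equals the number of bonds to hydrogen atoms; in the second reaction two bonds to hydrogen break, C6-H6 and N16-H16, and two such modes are missing at the saddle point; in the first reaction none breaks and none is missing. The first reaction's zero-point step has 0.0 from the modes above 2,500 cm-1 and -0.1 kcal/mol from all other modes together, the second's -9.7 and +5.4 kcal/mol: the part of the modes above 2,500 cm-1 is the lower in the second reaction. In this pair, as in 79 of 100 of its kind, the lower zero-point step is that of the reaction with a hydrogen among the atoms whose bonds form or break; here every pair of the kind is counted, whichever step leads, and only the two zero-point steps are compared. The modes above 2,500 cm-1 are the stretches of the bonds to hydrogen; in the second reaction the two bonds to hydrogen that break have no such stretch at the saddle point, and these stretches' zero-point energy comes off the barrier; the modes above 2,500 cm-1 put 9.7 kcal/mol between the two zero-point steps, and all other modes together close 5.5 kcal/mol of that gap again.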